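Three bonds to settle in `CC(C)(c1ncco1)[C:6]#[CH:4].C[S:3][OH:2]>>CC(C)(c1ncco1)[C:6](=[CH2:4])[S@:3](C)=[O:2]`: C4-H2 forms, C6-S3 forms, O2-H2 breaks. H2 moves from O2 to C4, and S3 attaches to C6. C4-C6 is drawn triple on the left and double on the right, and S3-O2 goes from single to double. S3 keeps its methyl group and O2 on both sides. C6 carries the carbon with two methyl groups and the oxazole ring, and C4 is the terminal alkyne carbon. As drawn, from left to right, this step is a syn addition of a sulfenic acid to an alkyne over five centres, giving the vinyl sulfoxide.

Three things are open to me. How high is the climb to the saddle point? From which starting point do I count it? How far does the number move when I change the method on the same structures, and when I change the medium?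

I fix my convention now: what follows is electronic energy at ωB97M-V/def2-TZVP on geometries from B3LYP-D3(BJ)/def2-SVP in the gas phase wherever nothing else is named, with each barrier counted from the separated molecules. The climb to the saddle point comes out as a barrier of 10.4 kcal/mol at ωB97M-V/def2-TZVP//B3LYP-D3(BJ)/def2-SVP in the gas phase, in electronic energy, above the separated molecules. I write that down and move on.

Now the starting point. The separated molecules are one zero. The complex of the two partners, the minimum at the reactant end of the path, is another. That same saddle point also carries a barrier of 18.0 kcal/mol at ωB97M-V/def2-TZVP//B3LYP-D3(BJ)/def2-SVP in the gas phase, in electronic energy, above the complex of the two partners. How far apart do the two zeros lie on the geometry's own method? Counted from the complex of the two partners the barrier in electronic energy at B3LYP-D3(BJ)/def2-SVP in the gas phase is 11.2 kcal/mol higher than counted from the separated molecules. One caution: in a basis of this size each partner borrows the other's basis functions once the two are close, which lowers the complex and the transition state by a few kcal/mol against the separated molecules (basis-set superposition).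

I leave the zero there and turn to the method. The structures stay fixed. Level after level on the same structures (the saddle point and the minima on both sides, from B3LYP-D3(BJ)/def2-SVP), the barrier in electronic energy above the separated molecules in the gas phase reads 4.2 kcal/mol at B3LYP-D3(BJ)/def2-SVP, 6.7 kcal/mol at B3LYP-D3(BJ)/def2-TZVP, 9.5 kcal/mol at ωB97X-D/def2-SVP, 11.2 kcal/mol at ωB97X-D/def2-TZVP and 10.4 kcal/mol at ωB97M-V/def2-TZVP. Now I take the shifts one at a time. When I hold the functional and change the basis set, from B3LYP-D3(BJ)/def2-SVP to B3LYP-D3(BJ)/def2-TZVP//B3LYP-D3(BJ)/def2-SVP the barrier, counted from the separated molecules, rises by 2.5 kcal/mol; both barriers are in electronic energy in the gas phase. When I change the functional and hold the basis set, from B3LYP-D3(BJ)/def2-SVP to ωB97X-D/def2-SVP//B3LYP-D3(BJ)/def2-SVP the barrier, counted from the separated molecules, rises by 5.3 kcal/mol; both barriers are in electronic energy in the gas phase. When I change both, from B3LYP-D3(BJ)/def2-SVP to ωB97X-D/def2-TZVP//B3LYP-D3(BJ)/def2-SVP the barrier, counted from the separated molecules, rises by 7.0 kcal/mol; both barriers are in electronic energy in the gas phase.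

The medium is the last thing I vary. One solvent comes in two models. At B3LYP-D3(BJ)/def2-SVP, in electronic energy, a conductor-like polarizable continuum model of acetonitrile in place of the gas phase raises the barrier, counted from the separated molecules, by 3.5 kcal/mol. Alongside it, at B3LYP-D3(BJ)/def2-SVP, in electronic energy, the SMD (solvation model based on density) continuum model of acetonitrile in place of the gas phase raises the barrier, counted from the separated molecules, by 3.2 kcal/mol. A second solvent comes in the same two models. At B3LYP-D3(BJ)/def2-SVP, in electronic energy, a conductor-like polarizable continuum model of toluene in place of the gas phase raises the barrier, counted from the separated molecules, by 2.0 kcal/mol. And alongside that one, at B3LYP-D3(BJ)/def2-SVP, in electronic energy, the SMD (solvation model based on density) continuum model of toluene in place of the gas phase raises the barrier, counted from the separated molecules, by 1.9 kcal/mol.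

Where does the step lead? It ends at the vinyl sulfoxide `C=C([S@](C)=O)C(C)(C)c1ncco1`. The path has a -15.8 kcal/mol reaction energy at B3LYP-D3(BJ)/def2-SVP in the gas phase, in electronic energy, between the minima at the two ends of the path. The path also has a -23.4 kcal/mol reaction energy at ωB97M-V/def2-TZVP//B3LYP-D3(BJ)/def2-SVP in the gas phase, in electronic energy, between the minima at the two ends of the path.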